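`[H]/N=[C:2](\[N:7]=[CH:5]\N)[C:9](C)(C)N`

Which bonds have to be made and broken between C9, C5 and C2? Take this step: `[H]/N=[C:2](\[N:7]=[CH:5]\N)[C:9](C)(C)N>>C[C:9](C)(N)[C@@H:5](N)[N:7]=[C:2]=N`. This step is classed by the bonds that change in it: a carbon-carbon bond forms, a carbon-carbon bond breaks, a carbon-nitrogen single bond becomes a double bond and a carbon-nitrogen double bond becomes a single bond; the other members are steps that start from one molecule, taken from two public data sets and computed anew, that share this pattern. The sorting looks at the changing bonds and at which of them share an atom, at nothing beyond in the molecule; the members hold up to 10 non-hydrogen atoms.

What do you start from? You start from an open chain. C2 carries a double bond to an imine nitrogen with its hydrogen, a single bond to N7 and a single bond to C9. N7 is double-bonded to C5, and C5 bears one hydrogen and an amino group. C9 bears two methyl groups and an amino group besides its bond to C2. Which bonds change? C9-C2 breaks and C9-C5 forms. C2-N7 rises to a double bond, and C5-N7 drops to a single bond. Where do the reacting atoms stand at the saddle point? C2, N7, C5 and C9 form a ring of four atoms. And what is new in the product? C2 now bears two double bonds, one to N7 and one to the imine nitrogen, and has no carbon neighbour. C5 is now a saturated carbon with four different neighbours: hydrogen, the amino group, N7 and C9.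

One level throughout, B3LYP-D3(BJ)/def2-SVP, gas phase, geometries and harmonic frequencies included; in this class one molecule passes through the saddle point; each barrier is taken from the minimum at the reactant end of the path. The zero-point energy is the vibrational energy left at absolute zero; the saddle point's share less the starting point's is added to the electronic barrier. This step has an electronic barrier of 83.2 kcal/mol; with zero-point energy it stands at 80.0 kcal/mol: a correction of -3.2 kcal/mol. The class is counted over 139 steps: their median correction is -2.6 kcal/mol, and four in five of them fall between -3.7 kcal/mol and -1.7 kcal/mol; the step told here lies inside that range. With only the electronic barrier of a further step in hand: take off 2.6 kcal/mol, keep 1.1 kcal/mol as margin; at least four of five counted steps lay inside. Checked on this step itself: 80.6 kcal/mol from the rule, 80.0 kcal/mol from the calculation, a distance of 0.6 kcal/mol, inside the margin.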